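`[CH:3]#[N+:5][CH2-:7].COC[C:6]#[CH:8]>>COC[C:6]1=[CH:8][CH:3]=[N:5][CH2:7]1`

`[CH:3]#[N+:5][CH2-:7].C[Si](C)(C)C[C:6]#[CH:8]>>C[Si](C)(C)C[C:6]1=[CH:8][CH:3]=[N:5][CH2:7]1`

Each of the two reactions drawn here, read from left to right, is a 1,3-dipolar cycloaddition of a nitrile ylide to an alkyne.

The single change between the two structures lies on the alkyne: the methoxymethyl member carries a methoxymethyl group on C6, and the (trimethylsilyl)methyl member carries a (trimethylsilyl)methyl group in that position. The rest of the two drawings is identical. The ylide is the same molecule in both reactions: C3 bears one hydrogen and is triply bonded to the positively charged N5, and N5 is joined to C7, a methylene carbon with the formal negative charge. The alkyne is terminal, with C8 bearing its hydrogen and C6 bearing the substituent. In each member two new bonds form: C3-C8 closes one side of a ring and C7-C6 closes the other. No bond is drawn as breaking. C8-C6, triple in the alkyne, is drawn double in the product. The changed group sits directly on C6, an atom that gains a bond; its methylene is attached there, and the oxygen or the silicon is attached to that methylene. Each product is a neutral five-membered ring of C6, C8, C3, N5 and C7, with a carbon-nitrogen double bond between C3 and N5, a ring methylene at C7, and the substituent on C6.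

The barriers are given in electronic energy, in the gas phase; each structure is the one optimised at B3LYP-D3(BJ)/def2-SVP, whatever the level of its energy; a barrier means, for both members, the height above the separated molecules; two barriers that lie 1.0 kcal/mol or less apart count as too close to call. At B3LYP-D3(BJ)/def2-SVP the calculation gives 5.4 kcal/mol for the methoxymethyl member and 8.2 kcal/mol for the (trimethylsilyl)methyl member; between the two lies a gap of 2.8 kcal/mol, the methoxymethyl member being the lower. The methoxymethyl member's barrier stands at 7.8 kcal/mol and the (trimethylsilyl)methyl member's at 10.7 kcal/mol at ωB97M-V/def2-TZVP; the methoxymethyl member's is the lower by 2.9 kcal/mol. From B3LYP-D3(BJ)/def2-SVP to ωB97M-V/def2-TZVP the methoxymethyl member's barrier moves by +2.4 kcal/mol and the (trimethylsilyl)methyl member's by +2.5 kcal/mol: the gap (the (trimethylsilyl)methyl member's barrier less the methoxymethyl member's) goes from +2.8 kcal/mol to +2.9 kcal/mol and so moves by 0.1 kcal/mol. Across 242 counted pairs of 245 reactions in this class, the median size of a barrier's move is 2.7 kcal/mol, that of a gap's move 0.4 kcal/mol; 0.7 kcal/mol or less is the move of eight gaps in ten; of the 167 pairs whose gap is called at B3LYP-D3(BJ)/def2-SVP, the order at ωB97M-V/def2-TZVP is the same in 131, the reverse in none and too close to call in 36; this pair is among those counted. If a further pair of this class is in question, the gap at B3LYP-D3(BJ)/def2-SVP carries over to ωB97M-V/def2-TZVP as it is, within 0.7 kcal/mol in eight cases of ten; the barriers themselves move at least twice as far: 2.7 kcal/mol in the median against 0.4 kcal/mol; how true either level is lies outside these numbers. This pair's gap moves by 0.1 kcal/mol, within the allowance of 0.7 kcal/mol; the pair's order holds: the methoxymethyl member has the lower barrier at B3LYP-D3(BJ)/def2-SVP and at ωB97M-V/def2-TZVP.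

How often such an estimate holds was counted on some computed cases of the class; for further cases it may hold less often.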